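In `C[S@@:5](=[O:4])[C:7]1(c2ccco2)CCC[CH2:3]1>>C[S:5][OH:4].c1coc([C:7]2=[CH:3]CCC2)c1`, the bonds that have to be made and broken are H3-O4, which forms, and H3-C3 and C7-S5, which break. The step drawn here, read from left to right, is a sulfoxide syn elimination. The reactant `C[S@@:5](=[O:4])[C:7]1(c2ccco2)CCC[CH2:3]1` is built on a saturated five-membered carbocycle. The sulfur S5 carries a methyl group and the oxygen O4, drawn with a double bond, and it is a stereocentre as drawn. The ring atom bonded to S5 is C7, which also bears a furan ring, joined through the furan carbon next to the furan oxygen, and which has no hydrogen. The neighbouring ring carbon C3 carries two hydrogens, H3 among them. H3 passes from C3 to O4. One product, `C[S:5][OH:4]`, is a small open molecule: S5 holds its methyl group and a single bond to O4, and O4 carries the former H3. The sulfur-oxygen bond, double in the reactant as drawn, is single here, and this sulfur is no stereocentre. The other product, `[CH:3]1=[C:7](c2ccco2)CCC1`, is a cyclopentene with the furan ring on C7. C3-C7 rises to a double bond, and C3 keeps one hydrogen. By reaction energy is meant the difference between the separate, relaxed molecules of the two sides; the energies are electronic, in the gas phase; the geometries come from B3LYP-D3(BJ)/def2-SVP and stay the same at both levels. For this step the calculation gives a reaction energy of -1.8 kcal/mol at B3LYP/def2-SVP and of 8.7 kcal/mol at B3LYP-D3(BJ)/def2-SVP: the reaction energy shifts by +10.5 kcal/mol; the two levels give the reaction energy opposite signs. In this class, with 121 steps counted, the same change of level shifts the reaction energy by +8.4 kcal/mol in the median, by +6.2 kcal/mol to +11.4 kcal/mol in eight of ten; this step is not among those counted; it lies inside that span. As to a further step of the class, add 8.4 kcal/mol to its reaction energy at B3LYP/def2-SVP to estimate the one at B3LYP-D3(BJ)/def2-SVP; 3.0 kcal/mol is the margin, as far as that span reaches from the median; the margin tells how well the one level can stand in for the other in this class, not how accurate either is. Applied to this step, the rule turns -1.8 kcal/mol into 6.6 kcal/mol (plus 8.4 kcal/mol); the value computed at B3LYP-D3(BJ)/def2-SVP is 8.7 kcal/mol, 2.1 kcal/mol away, inside the margin; taken over unchanged, the value at B3LYP/def2-SVP would lie 10.5 kcal/mol from the one at B3LYP-D3(BJ)/def2-SVP.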